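Question: for the shift of the methyl group in `Cn1ccnc1` from nitrogen to the neighbouring ring carbon, what is the barrier, and what does each of the available levels give for it on the same set of optimised structures?

Answer. The reactant `[n:9]1[cH:1][cH:7][n:8]([CH3:3])[cH:5]1` is a five-membered ring with two nitrogen atoms. N8 carries the methyl carbon C3 and has two ring neighbours, C7 and C5, each bearing one hydrogen. C5 lies between N8 and N9, while C7 is joined to C1, which in turn is joined to N9. In the product `[N:9]1=[CH:1][C@H:7]([CH3:3])[N:8]=[CH:5]1` the methyl group stands on C7, which keeps its hydrogen and now has four single bonds. So C3-N8 breaks and C3-C7 forms, a move of the methyl group between two adjacent ring atoms. In the product as drawn, N8-C5 and C1-N9 are double bonds, whereas C7-C1 and N9-C5 are single bonds.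

How high is the saddle point for this shift, and how does the product end of the path lie against the reactant end? A convention is needed here: the level is B3LYP-D3(BJ)/def2-SVP in the gas phase and the energies are given in electronic energy, unless something else is named; a barrier is counted from the minimum at the reactant end of the path. For the methyl shift, with the saddle point and the minima on both sides kept as optimised at B3LYP-D3(BJ)/def2-SVP, the barrier in electronic energy above the minimum at the reactant end of the path in the gas phase comes to 69.4 kcal/mol at B3LYP-D3(BJ)/def2-SVP, 69.8 kcal/mol at B3LYP/def2-SVP and 66.5 kcal/mol at M06-2X/def2-TZVP. The geometry's own level then yields a reaction energy of 15.7 kcal/mol in electronic energy between the minima at the two ends of the path at B3LYP-D3(BJ)/def2-SVP in the gas phase.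

What do the single points on these structures add? Take the level nearest in name as the starting point: in electronic energy in the gas phase, the change from B3LYP-D3(BJ)/def2-SVP to B3LYP/def2-SVP//B3LYP-D3(BJ)/def2-SVP moves the barrier, counted from the minimum at the reactant end of the path, by 0.4 kcal/mol, which counts as about the same. For the two ends of the path this level has a reaction energy of 16.0 kcal/mol in electronic energy between the minima at the two ends of the path at B3LYP/def2-SVP//B3LYP-D3(BJ)/def2-SVP in the gas phase.

One set of single points remains. Between the two minima the calculation comes out with a reaction energy of 14.4 kcal/mol in electronic energy between the minima at the two ends of the path at M06-2X/def2-TZVP//B3LYP-D3(BJ)/def2-SVP in the gas phase. As for the saddle point, in electronic energy in the gas phase, the change from B3LYP-D3(BJ)/def2-SVP to M06-2X/def2-TZVP//B3LYP-D3(BJ)/def2-SVP lowers the barrier, counted from the minimum at the reactant end of the path, by 2.9 kcal/mol.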